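Question: for the step `n1cn2c(cc1C)nc(C)c2C[N:9]1CCN(CC1)c1ccccc1.C[CH2:5][Br:7]>>c1(n2cnc(C)cc2nc1C)C[N+:9]1(CCN(CC1)c1ccccc1)[CH2:5]C.[Br-:7]`, how high does the barrier lie, and how long are the two changing bonds at the transition state?

The forecaster reasoned that the lone pair of N9 would attack C5 from the rear while bromide departed. The drawing shows a halide displacement at carbon by a tertiary amine. The forecaster pictured two neutral molecules becoming an ion pair. It reasoned that only electrostatic attraction and polarisation would stabilise the separating charges, so it expected this to raise the barrier. N9 was expected to be fairly basic, and its three alkyl-type substituents should help it carry positive charge. The large fused heteroaromatic system should also help to stabilise that charge. Bromide should be a good leaving group, and that should lower the cost. Against these effects, the forecaster judged that the groups around N9 would raise the cost. It reasoned that the methyl group on the electrophile would add to that cost.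

For the geometry, the forecaster expected a late transition state. The carbon-bromine bond should be heavily stretched beyond its normal length, and the new bond should be well developed. The forecaster reasoned that the ring and the heteroarylmethyl group around N9 would keep the forming bond from getting any shorter. That bond should remain longer than it would be in the product.

Now the height of the barrier. For the energies, the measure is gas-phase electronic energy, from the separate molecules, except where stated. The neural network potential OrbMol v2 supplied structures and energies. For this step the calculation arrives at a barrier that comes to 29.7 kcal/mol. The blind forecast of 25.0 kcal/mol for the barrier turned out 4.7 kcal/mol too low. The barrier belongs to a single initial conformer.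

Next comes the transition state itself. GFN2-xTB yielded both the charges and the Wiberg bond orders. Between the two reacting molecules, the substrate has given up charge at the saddle point, and the bromoethane has taken up charge at the transition state.

The breaking bond is the first one to examine. The reactant has C5-Br7 at 1.95 Å at the reactant end of the path, and the saddle point has a C5-Br7 distance of 2.56 Å at the saddle. The forecast of 2.60 Å for C5-Br7 came out 0.04 Å too long. The same picture gives a bond order of 0.50 for C5-Br7.

The remaining question concerns the bond that forms. The saddle point carries a bond order of 0.37 for N9-C5. The product has N9-C5 measuring 1.52 Å in the path's last minimum, and the optimised saddle point has an N9-C5 distance of 1.98 Å at the saddle point. The guess of 2.05 Å for N9-C5 lay 0.07 Å too long. The potential was fitted to ωB97M-V in def2-TZVPD.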